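Student: When this ring gives up its sulfur, how far have the two carbon-sulfur bonds stretched at the top of the climb, and how high is that climb?

Tutor: Let us begin with the drawing and reason forward from it: `C[C:3]1(C)[C:5](C2CC2)=[CH:1][CH2:9][S:6]1(=O)=O>>C[C:3](C)=[C:5](C1CC1)[CH:1]=[CH2:9].O=[S:6]=O`. The step drawn here, read from left to right, is a cheletropic loss of sulfur dioxide from a 3-sulfolene to a diene.

The reactant is a five-membered ring with one sulfur and four carbons. Now put labels on it. S6 carries two oxygens and is bonded to C3 and C9. C3 holds two methyl groups, C5 holds a cyclopropyl group and is double-bonded to C1, and C9 is a methylene group joined to C1. Two bonds must break: C3-S6 and C9-S6. Compare the two sides of the arrow and you see what else changes. C3-C5 rises to a double bond, C1-C9 rises to a double bond, and C5-C1 drops to a single bond.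

So the open questions are these. One end of the sulfur unit sits on a carbon with two methyl groups, the other on a methylene group. What does each bond look like at the transition state? Where does that point lie between reactant and product?

In the optimised reactant we have C3-S6 at 1.88 Å at the reactant end of the path and C9-S6 at 1.83 Å. The saddle point shows 2.24 Å for C3-S6 and 2.45 Å for C9-S6 at the transition state.

Lengths alone leave progress open, and bond orders give us a scale for it. Here by bond order is meant the Wiberg bond order in the IAO basis, by charge the IAO charge, at B3LYP-D3(BJ)/def2-SVP. The sulfur bonds come out with a bond order of 0.37 for C3-S6 at the transition state and a bond order of 0.28 for C9-S6. C3-S6 has made 51% of its change in bond order, and C9-S6 has made 63% of its change in bond order. On average the two breaking bonds stand at 57% of their change in bond order, and the transition state is central.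

What about the four carbons of the chain? At that same point they have a bond order of 1.24 for C3-C5 at the transition state, a bond order of 1.44 for C1-C9 and a bond order of 1.45 for C5-C1. Along the path the bonds change in one stage.

Which atoms are touched as the sulfur unit departs? S6 carries 1.88 e on S6 at the reactant end of the path, and then 1.47 e on S6 at the transition state. C3 carries -0.12 e on C3 at the reactant end of the path, and then -0.02 e on C3 at the transition state. C9 carries -0.44 e on C9 at the reactant end of the path, and then -0.30 e on C9 at the transition state.

That leaves your second question, the height of the climb. From here on, unless the sentence names something else, read every energy as electronic energy at ωB97M-V/def2-TZVP on geometries from B3LYP-D3(BJ)/def2-SVP in the gas phase and every barrier as measured from the minimum at the reactant end of the path. The climb to the saddle point comes out as a barrier of 37.1 kcal/mol above the minimum at the reactant end of the path, in electronic energy at ωB97M-V/def2-TZVP//B3LYP-D3(BJ)/def2-SVP in the gas phase. And where does the step end? For the diene and sulfur dioxide, the calculation has a reaction energy that comes to 16.3 kcal/mol between the minima at the two ends of the path, in electronic energy at ωB97M-V/def2-TZVP//B3LYP-D3(BJ)/def2-SVP in the gas phase.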